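On seeing the two structures, the forecaster thought that neither molecule carried anything to activate it. The step in question is `C/[CH:9]=[CH:3]\[CH:2]=[CH2:4].CC/[CH:7]=[N:1]/C>>CC[C@@H:7]1[C@H:9](C)[CH:3]=[CH:2][CH2:4][N:1]1C`. The step drawn here, read from left to right, is a hetero-Diels-Alder reaction of a diene with a heterodienophile. Partner A is `[CH2:4]=[CH:2]/[CH:3]=[CH:9]\C`, which bears C2, C3, C4 and C9, and partner B is `CC/[CH:7]=[N:1]/C`, which bears N1 and C7.

The drawing settles the bookkeeping. Two new bonds form, C9-C7 and C4-N1, and they close a six-membered ring. C7-N1 drops to a single bond, C9-C3 and C2-C4 each drop to a single bond, and C3-C2 rises to a double bond. C9 bears a methyl group, C7 bears an ethyl group, N1 bears a methyl group, and C4 is a methylene end.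

The forecaster judged partner B a weak electrophile with only alkyl groups on its carbon and its nitrogen. It reasoned that the lone methyl group on partner A would be a modest donor. The forecaster concluded that the barrier should stand noticeably above that of the parent all-carbon case. The methyl group on C9 was expected to push the barrier up further, since it should press against the hydrogens on C4 in the reactive shape of the diene. The forecaster argued that C9-C7 would join the two substituted ends and would run slightly behind. It expected the contact between the unsubstituted C4 and the nitrogen N1 to be somewhat shorter. The forecaster pictured a transition state in the central region of the path.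

Now to the saddle point itself. The optimised structure has a single imaginary frequency of 491i cm-1, and the path runs in one stage. The reacting atoms there form a ring of six atoms, on the exo path. How far apart are the atoms that must join? The calculation has a C9-C7 distance of 2.73 Å at the transition state. The forecast of 2.30 Å for C9-C7 came out 0.43 Å too short. The second contact comes in at a C4-N1 distance of 1.83 Å. The forecast of 2.15 Å for C4-N1 came out 0.32 Å too long. Once the ring is closed, the two bonds stand at a C9-C7 distance of 1.55 Å at the product end of the path and a C4-N1 distance of 1.46 Å.

Bond orders are Wiberg bond orders in the IAO basis and charges are IAO charges, at B3LYP-D3(BJ)/def2-SVP. How far have the two new bonds come at the saddle point? The structure there carries a C9-C7 bond order of 0.21 at the transition state and a C4-N1 bond order of 0.55. C9-C7 stands at 22% of its change in bond order, and C4-N1 stands at 55% of its change in bond order. The two forming bonds have made 38% of their change in bond order on average. The blind forecast that the transition state would be central does not hold: this is an early transition state.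

The structure also has a synchronicity of 0.57 at the transition state. What does the motion across the saddle point look like? Of the stretching of the two forming bonds in the imaginary mode, C4-N1 makes up 85%. What has become of the bonds inside the diene at this point? Within partner A the calculation shows a C3-C2 bond order of 1.35 at the transition state, a C9-C3 bond order of 1.57 and a C2-C4 bond order of 1.34. Does charge pass between the two molecules? Partner A has taken up 0.07 e of charge at the transition state, and partner B has given up 0.07 e of charge at the transition state.

What does it cost to bend the two molecules into this shape? The level is ωB97M-V/def2-TZVP//B3LYP-D3(BJ)/def2-SVP in the gas phase, the energies are given in electronic energy and a barrier is counted from the separated molecules, unless something else is named. On that cost, the electronic distortion energy of partner A at B3LYP-D3(BJ)/def2-SVP in the gas phase, 26.4 kcal/mol, is larger than that of partner B, 7.8 kcal/mol. The 26.4 kcal/mol of electronic energy to distort partner A, the 7.8 kcal/mol of electronic energy to distort partner B and the electronic interaction energy of -8.0 kcal/mol between them add up to the barrier of 26.2 kcal/mol in electronic energy above the separated molecules at B3LYP-D3(BJ)/def2-SVP in the gas phase. For the step as a whole, the calculation arrives at a reaction energy that comes to -31.1 kcal/mol between the separate, relaxed molecules of the two sides, in electronic energy at ωB97M-V/def2-TZVP//B3LYP-D3(BJ)/def2-SVP in the gas phase. That leaves the height of the climb. Across the methods, the barrier in electronic energy above the separated molecules in the gas phase, always with the saddle point and the minima on both sides as optimised at B3LYP-D3(BJ)/def2-SVP, comes to 26.2 kcal/mol at B3LYP-D3(BJ)/def2-SVP, 30.1 kcal/mol at B3LYP-D3(BJ)/def2-TZVP, 29.5 kcal/mol at M06-2X/6-311+G(d,p), 24.4 kcal/mol at PBE0-D3(BJ)/def2-SVP and 32.7 kcal/mol at ωB97M-V/def2-TZVP. The blind forecast of 30.0 kcal/mol for the barrier in electronic energy above the separated molecules at ωB97M-V/def2-TZVP//B3LYP-D3(BJ)/def2-SVP in the gas phase came out 2.7 kcal/mol too low.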